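How high is the barrier of this step, and what does "the barrier" mean when several numbers can be quoted for it?

Take the structures as drawn first: `Clc1cccc([N:9]=[N+:1]=[N-:6])c1.C[C:7](C)=[CH:2]CC#N>>C[C:7]1(C)[N:9](c2cccc(Cl)c2)[N:1]=[N:6][C@@H:2]1CC#N`. In the azide, N9 carries the aromatic ring with its chlorine meta to the azide group, N1 is the central nitrogen and N6 is the terminal one. In the alkene, C7 carries two methyl groups, while C2 carries a hydrogen and the cyanomethyl group. Two bonds form, N9-C7 and N6-C2, and they close a five-membered ring. C7-C2 drops to a single bond, and so does N9-N1.

The step drawn here, read from left to right, is a 1,3-dipolar cycloaddition of an azide to an alkene.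

The forecaster judged the alkene to be electron-rich and expected it to donate into the azide. It thought the cyano group would withdraw only weakly through its saturated linker. It expected the terminal N6 to bond to the less substituted C2. The forecaster reasoned that N9 would pay a price in bonding to the fully substituted C7. It thought aryl azides would be only moderately reactive toward such an alkene and that the meta chlorine would add a mild pull. The barrier should then lie a little above that of a simple monosubstituted alkene. The forecaster reasoned that trading the carbon-carbon double bond and the azide for two new sigma bonds and a nitrogen-nitrogen double bond would release energy. It thought the methyl groups on C7 and the ring on N9 would lie close enough to trim some of that gain.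

To pin the barrier down, we need a convention: the level is ωB97M-V/def2-TZVP//B3LYP-D3(BJ)/def2-SVP in the gas phase, the energies are given in electronic energy and a barrier is counted from the separated molecules, unless something else is named. Counted that way, the calculation gives an 18.5 kcal/mol barrier at ωB97M-V/def2-TZVP//B3LYP-D3(BJ)/def2-SVP in the gas phase, in electronic energy, above the separated molecules. The blind forecast of 24.0 kcal/mol for the barrier in electronic energy above the separated molecules at ωB97M-V/def2-TZVP//B3LYP-D3(BJ)/def2-SVP in the gas phase turned out 5.5 kcal/mol too high.

Two partners can also be counted from the complex they form. The same saddle point then carries a 25.7 kcal/mol barrier at ωB97M-V/def2-TZVP//B3LYP-D3(BJ)/def2-SVP in the gas phase, in electronic energy, above the complex of the two partners. How far apart do the two zeros lie? Counted from the complex of the two partners the barrier in electronic energy at B3LYP-D3(BJ)/def2-SVP in the gas phase is 9.6 kcal/mol higher than counted from the separated molecules. The depth of the complex is no sharp number here: in a double-zeta basis close partners borrow each other's basis functions, and that lowers both the complex and the transition state by a few kcal/mol against the separated molecules.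

Now keep the geometries and change only the method used for the energy. On the geometries optimised at B3LYP-D3(BJ)/def2-SVP, the saddle point's and those of the minima on both sides, the barrier in electronic energy above the separated molecules in the gas phase comes to 11.9 kcal/mol at B3LYP-D3(BJ)/def2-SVP, 20.3 kcal/mol at B3LYP/6-31G(d), 16.0 kcal/mol at B3LYP-D3(BJ)/def2-TZVP, 20.6 kcal/mol at ωB97X-D/def2-TZVP and 18.5 kcal/mol at ωB97M-V/def2-TZVP. Keeping the functional, going from B3LYP-D3(BJ)/def2-SVP to B3LYP-D3(BJ)/def2-TZVP//B3LYP-D3(BJ)/def2-SVP, in electronic energy in the gas phase, raises the barrier, counted from the separated molecules, by 4.1 kcal/mol. In the same way, going from B3LYP-D3(BJ)/def2-SVP to B3LYP/6-31G(d)//B3LYP-D3(BJ)/def2-SVP, in electronic energy in the gas phase, raises the barrier, counted from the separated molecules, by 8.4 kcal/mol, and going from B3LYP-D3(BJ)/def2-SVP to ωB97X-D/def2-TZVP//B3LYP-D3(BJ)/def2-SVP, in electronic energy in the gas phase, raises the barrier, counted from the separated molecules, by 8.7 kcal/mol.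

The medium comes last. For acetonitrile, the barrier, counted from the separated molecules, rises by 1.3 kcal/mol on the way from the gas phase into a conductor-like polarizable continuum model of acetonitrile, at B3LYP-D3(BJ)/def2-SVP, in electronic energy, and the barrier, counted from the separated molecules, moves by 0.3 kcal/mol on the way from the gas phase into the SMD (solvation model based on density) continuum model of acetonitrile, at B3LYP-D3(BJ)/def2-SVP, in electronic energy: the two values count as about the same. For toluene, the barrier, counted from the separated molecules, moves by 0.8 kcal/mol on the way from the gas phase into a conductor-like polarizable continuum model of toluene, at B3LYP-D3(BJ)/def2-SVP, in electronic energy: the two values count as about the same, and the barrier, counted from the separated molecules, moves by 0.1 kcal/mol on the way from the gas phase into the SMD (solvation model based on density) continuum model of toluene, at B3LYP-D3(BJ)/def2-SVP, in electronic energy: the two values count as about the same.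

Where does the step lead? The path closes with a reaction energy of -23.1 kcal/mol at ωB97M-V/def2-TZVP//B3LYP-D3(BJ)/def2-SVP in the gas phase, in electronic energy, between the minima at the two ends of the path. Beside it stands a reaction energy of -30.6 kcal/mol at ωB97M-V/def2-TZVP//B3LYP-D3(BJ)/def2-SVP in the gas phase, in electronic energy, between the separate, relaxed molecules of the two sides. There is also a reaction energy of -16.4 kcal/mol at B3LYP-D3(BJ)/def2-SVP in the gas phase, in electronic energy, between the minima at the two ends of the path. The blind forecast of -24.0 kcal/mol for the reaction energy in electronic energy between the separate, relaxed molecules of the two sides at ωB97M-V/def2-TZVP//B3LYP-D3(BJ)/def2-SVP in the gas phase turned out 6.6 kcal/mol too high.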